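What sits on the reacting atoms in `C[NH:2]O.C=[CH:3][C:5](N)=O>>C[N:2](O)[C:5](N)=O.C=[CH2:3]`? A class here gathers steps in which the same bonds change; in this step a carbon-hydrogen bond forms, a carbon-nitrogen bond forms, a carbon-carbon bond breaks and a hydrogen-nitrogen bond breaks; its fellow members are steps that start from two molecules, from a public data set, recomputed here. In the steps of one class the same bonds change and the same ones share an atom; the members have at most 10 non-hydrogen atoms.

Which atoms does each molecule bring? The molecule `C[NH:2]O` is a hydroxylamine: its nitrogen N2 carries a methyl group, a hydroxyl group and the hydrogen H2. The molecule `C=[CH:3][C:5](N)=O` is acrylamide. Its C3 is the inner carbon of the vinyl group, with a double bond to a methylene end, one hydrogen of its own and a single bond to C5. C5 is the carbonyl carbon of the amide, carrying an oxygen and an amino group.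

Which bonds change? On the hydroxylamine, N2-H2 breaks. In acrylamide, C5-C3 breaks. Between the two molecules, H2-C3 forms and N2-C5 forms.

How are the reacting atoms joined at the saddle point? They form a ring of four atoms, running from N2 to H2, from H2 to C3, from C3 to C5 and from C5 back to N2.

What is new in the products? One product is a urea, `C[N:2](O)[C:5](N)=O`: C5 now bears two nitrogens and its oxygen, and N2 bears C5 in place of H2. The other is ethene, `C=[CH2:3]`, in which C3 bears the former H2 in place of C5.

The two barriers are taken from the separated molecules; one level serves throughout, B3LYP-D3(BJ)/def2-SVP, for geometries and harmonic frequencies too; free energies are for ideal gases at 1 atm each, 298.15 K; in this class two molecules meet at the saddle point. Zero-point energy, thermal enthalpy and entropy all change on the way up; the first two changes, and minus the temperature times the third, make the electronic barrier a free energy of activation. The electronic barrier of this step, 60.0 kcal/mol, becomes 69.7 kcal/mol in free energy: the correction amounts to +9.7 kcal/mol. At the saddle point the two partners travel and tumble as one body; the free motion that is lost shows in the entropy term, +12.7 kcal/mol by itself. The class is counted over 88 steps: their median correction is +9.7 kcal/mol, and four in five of them fall between +8.3 kcal/mol and +11.2 kcal/mol; the step told here lies inside that range. With only the electronic barrier of a further step in hand: add 9.7 kcal/mol, keep 1.5 kcal/mol as margin; at least four of five counted steps lay inside. Applied here the rule yields 69.7 kcal/mol, the calculation 69.7 kcal/mol; that leaves 0.0 kcal/mol, which is inside the margin. On the same geometries the more reliable ωB97M-V/def2-TZVP gives this step an electronic barrier of 67.5 kcal/mol.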